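In `C[CH:6]=[N+:3]=[N-:4]` the carbon C6 carries a methyl group and one hydrogen and is bonded to N3, and N4 stands at the open end of the chain. In `CN(C)C(=O)C[C:8]#[CH:5]` the alkyne has C5, with its hydrogen, at the terminus, and C8 carries a methylene group. That methylene is bonded to the carbonyl carbon of the dimethylamide group. The drawn product is `CN(C)C(=O)C[C:8]1=[CH:5][C@@H:6](C)[N:3]=[N:4]1`.

As drawn, from left to right, this step is a 1,3-dipolar cycloaddition of a diazo compound to an alkyne.

Which bonds change between the two sides? C6-C5 forms, and N4-C8 forms. C6-N3 drops to a single bond. C5-C8, drawn as a triple bond on the left, stands as a double bond on the right. The product ring has five atoms: C6, C5, C8, N4 and N3. At the saddle point the reacting atoms form a ring of five atoms.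

How high is the barrier at the level of the geometry? The saddle point and the minima on both sides were optimised at B3LYP-D3(BJ)/def2-SVP in the gas phase, and every other level here is a single-point energy on those geometries. Unless something else is named, an energy here is an electronic energy at B3LYP-D3(BJ)/def2-SVP in the gas phase and a barrier is counted from the separated molecules. On its own geometries, the step has a 10.8 kcal/mol barrier at B3LYP-D3(BJ)/def2-SVP in the gas phase, in electronic energy, above the separated molecules.

What do the other levels give for this saddle point? One basis set after another comes next, and the step has a 9.3 kcal/mol barrier at B3LYP-D3(BJ)/6-31G(d)//B3LYP-D3(BJ)/def2-SVP in the gas phase, in electronic energy, above the separated molecules. With the second basis set it has a 12.7 kcal/mol barrier at B3LYP-D3(BJ)/def2-TZVP//B3LYP-D3(BJ)/def2-SVP in the gas phase, in electronic energy, above the separated molecules. Then come the other functionals, one after another. The first of them brings a 10.0 kcal/mol barrier at PBE0-D3(BJ)/def2-SVP//B3LYP-D3(BJ)/def2-SVP in the gas phase, in electronic energy, above the separated molecules. The next brings a 15.5 kcal/mol barrier at M06-2X/def2-TZVP//B3LYP-D3(BJ)/def2-SVP in the gas phase, in electronic energy, above the separated molecules. The last of the series brings a 13.9 kcal/mol barrier at ωB97M-V/def2-TZVP//B3LYP-D3(BJ)/def2-SVP in the gas phase, in electronic energy, above the separated molecules.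

Now the reaction energies, in the same order of levels. The series opens with a -58.7 kcal/mol reaction energy at B3LYP-D3(BJ)/def2-SVP in the gas phase, in electronic energy, between the separate, relaxed molecules of the two sides. The basis sets then give a -62.3 kcal/mol reaction energy at B3LYP-D3(BJ)/6-31G(d)//B3LYP-D3(BJ)/def2-SVP in the gas phase, in electronic energy, between the separate, relaxed molecules of the two sides. Next stands a -53.2 kcal/mol reaction energy at B3LYP-D3(BJ)/def2-TZVP//B3LYP-D3(BJ)/def2-SVP in the gas phase, in electronic energy, between the separate, relaxed molecules of the two sides. Among the other functionals, the calculation arrives at a -67.2 kcal/mol reaction energy at PBE0-D3(BJ)/def2-SVP//B3LYP-D3(BJ)/def2-SVP in the gas phase, in electronic energy, between the separate, relaxed molecules of the two sides. After that comes a -55.1 kcal/mol reaction energy at M06-2X/def2-TZVP//B3LYP-D3(BJ)/def2-SVP in the gas phase, in electronic energy, between the separate, relaxed molecules of the two sides. The series closes with a -60.4 kcal/mol reaction energy at ωB97M-V/def2-TZVP//B3LYP-D3(BJ)/def2-SVP in the gas phase, in electronic energy, between the separate, relaxed molecules of the two sides.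

How far does each barrier stand from the one at the geometry's own level? Taking the basis sets in turn, going from B3LYP-D3(BJ)/def2-SVP to B3LYP-D3(BJ)/6-31G(d)//B3LYP-D3(BJ)/def2-SVP, in electronic energy in the gas phase, lowers the barrier, counted from the separated molecules, by 1.5 kcal/mol. Then, going from B3LYP-D3(BJ)/def2-SVP to B3LYP-D3(BJ)/def2-TZVP//B3LYP-D3(BJ)/def2-SVP, in electronic energy in the gas phase, raises the barrier, counted from the separated molecules, by 1.9 kcal/mol. Turning to the other functionals, going from B3LYP-D3(BJ)/def2-SVP to PBE0-D3(BJ)/def2-SVP//B3LYP-D3(BJ)/def2-SVP, in electronic energy in the gas phase, moves the barrier, counted from the separated molecules, by 0.8 kcal/mol: the two values count as about the same. Next, going from B3LYP-D3(BJ)/def2-SVP to M06-2X/def2-TZVP//B3LYP-D3(BJ)/def2-SVP, in electronic energy in the gas phase, raises the barrier, counted from the separated molecules, by 4.7 kcal/mol. Finally, going from B3LYP-D3(BJ)/def2-SVP to ωB97M-V/def2-TZVP//B3LYP-D3(BJ)/def2-SVP, in electronic energy in the gas phase, raises the barrier, counted from the separated molecules, by 3.1 kcal/mol.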